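Notes to self on the methyl shift in `C[N:9](O)[CH2:7][O:5][CH3:8]`. Read the drawing before anything else. N9 carries three groups: a methyl group, a hydroxyl group and the methylene carbon C7. C7 is joined on its other side to the ether oxygen O5, and O5 carries the methyl carbon C8. So the chain that matters runs N9, C7, O5, C8. The products are `[O:5]=[CH2:7]` and `C[N:9](O)[CH3:8]`. To get there, C8-N9 forms, C8-O5 breaks and C7-N9 breaks. C7-O5 rises to a double bond, and those two atoms leave as formaldehyde. At the transition state the reacting atoms form a ring of four atoms.

What would one expect from the drawing alone? The forecaster reasoned that a methyl group handed from oxygen to nitrogen inside so small a ring should migrate poorly, so that the barrier should lie above that of ordinary pericyclic steps. On the sequence at C8, the forecaster pictured C7-N9 stretching while the lone pair of O5 pushes toward C7. It reasoned that O5 would then carry positive character and would be a good leaving group. The forecaster concluded that C8-O5 would loosen before N9 had made much of a bond to C8. The forecaster judged that the saddle point would sit midway overall, with the formaldehyde part thought to be nearly made and the new bond to nitrogen expected to be still long. It expected a separate phase afterwards in which C8 would settle onto N9, so the path should run in two stages.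

Now the calculation. Conventions, noted once: barriers are counted from the minimum at the reactant end of the path; unless something else is named they are given in electronic energy, in the gas phase, at B3LYP-D3(BJ)/def2-SVP; bond orders are Wiberg bond orders in the IAO basis.

The top of the path is the place to look at the methyl carbon between its two heteroatoms, and at what C7-N9 is doing meanwhile: at 26% of the stretch of the path in which the bonds change the electronic energy at B3LYP-D3(BJ)/def2-SVP in the gas phase is 66.4 kcal/mol above the minimum at the reactant end of the path, with C8-N9 at 2.10 Å (bond order 0.44), C8-O5 at 2.16 Å (0.40), C7-N9 at 1.48 Å (0.90). With C7-N9 still nearly intact there, the formaldehyde part is less far along than the forecaster expected. On location, the transition state lies at 26% of the stretch of the path in which the bonds change. The blind forecast that the transition state would be central does not hold: judged by how far the bond changes have come, the transition state is early.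

How high is that point as a barrier? At the geometry's own level the climb comes out as a barrier of 66.4 kcal/mol in electronic energy above the minimum at the reactant end of the path at B3LYP-D3(BJ)/def2-SVP in the gas phase. Single points on the same geometries yield a barrier of 70.0 kcal/mol in electronic energy above the minimum at the reactant end of the path at ωB97M-V/def2-TZVP//B3LYP-D3(BJ)/def2-SVP in the gas phase. For the height: the blind forecast of 50.0 kcal/mol for the barrier in electronic energy above the minimum at the reactant end of the path at B3LYP-D3(BJ)/def2-SVP in the gas phase was 16.4 kcal/mol too low.

Next question: in what sequence do the bonds go? For the pair that shares N9, along the path C8-N9 changes before C7-N9. For the two bonds that break, along the path C8-O5 changes before C7-N9. The markers to keep in mind are these: C8-O5 reaches half of its change at 22% of the stretch of the path in which the bonds change, C8-N9 reaches half of its change at 29% of that stretch, and C7-N9 reaches half of its change at 66% of that stretch. About the two bonds at C8: the blind forecast that C8-O5 would change before C8-N9 along the path has the numbers leaning for it: they put C8-O5 ahead, though not by enough on every measure for a firm call. As to the shape of the path, the forecast that the path would run in two stages does not hold: along the path the bonds change in one stage.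

What remains is the product end, where the thing to check is the distance between C7 and N9 once the methyl group is on nitrogen: at 100% of the stretch of the path in which the bonds change the electronic energy at B3LYP-D3(BJ)/def2-SVP in the gas phase is 5.2 kcal/mol above the minimum at the reactant end of the path, with C8-N9 at 1.46 Å (bond order 0.99), C8-O5 at 3.01 Å (0.01), C7-N9 at 2.02 Å (0.35).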